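`COC(=O)[N:1]=[N+:4]=[N-:7].CCCC[C:2]#[CH:5]`

Start with what sits on the reacting atoms. N1 of the azide carries the ester group and is joined through N4 to N7 at the far end, while C2 of the alkyne bears the butyl chain and C5 bears a hydrogen. Here is the step as drawn: `COC(=O)[N:1]=[N+:4]=[N-:7].CCCC[C:2]#[CH:5]>>CCCC[c:2]1[n:1](C(=O)OC)[n:4][n:7][cH:5]1`. Which bonds must form? You need N1-C2 and N7-C5. A ring of five atoms closes, and the butyl chain ends up on the ring carbon next to the nitrogen with the ester group. The step drawn here, read from left to right, is a 1,3-dipolar cycloaddition of an azide to an alkyne.

What would you predict from this alone? The forecaster reasoned that the ester group on N1 would draw electron density out of the azide and leave it more reactive toward the alkyne. The butyl chain on C2 should act as a mild donor. The forecaster expected the butyl chain beside the ester to cost some energy at the forming N1-C2 bond, but it argued that the ester's activation would partly make up for that. For the overall energy, the forecaster reasoned that two pi bonds would give way to two new bonds and that an aromatic ring would be gained. It judged that the ring should keep that gain with the ester on N1 and that the step should run downhill.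

How high is the climb? To answer, you need a convention: the setting, unless another is named: electronic energy, ωB97M-V/def2-TZVP//B3LYP-D3(BJ)/def2-SVP, the gas phase, with a barrier measured from the separated molecules. The calculation arrives at a 20.2 kcal/mol barrier above the separated molecules, in electronic energy at ωB97M-V/def2-TZVP//B3LYP-D3(BJ)/def2-SVP in the gas phase. The blind forecast of 24.0 kcal/mol for the barrier in electronic energy above the separated molecules at ωB97M-V/def2-TZVP//B3LYP-D3(BJ)/def2-SVP in the gas phase proved 3.8 kcal/mol too high.

But from where do you count? The path itself begins at a complex of the two molecules, which gives you a second zero. From there you have a 24.8 kcal/mol barrier above the complex of the two partners, in electronic energy at ωB97M-V/def2-TZVP//B3LYP-D3(BJ)/def2-SVP in the gas phase. How far apart do the two zeros lie at the level of the geometries? Counted from the complex of the two partners the barrier in electronic energy at B3LYP-D3(BJ)/def2-SVP in the gas phase is 7.1 kcal/mol higher than counted from the separated molecules. One caution: in a basis of this size each partner borrows the other's basis functions once the two are close, which lowers the complex and the transition state by a few kcal/mol against the separated molecules (basis-set superposition).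

Now hold those geometries fixed and vary the level. Side by side, the barrier in electronic energy above the separated molecules in the gas phase, always with the saddle point and the minima on both sides as optimised at B3LYP-D3(BJ)/def2-SVP, comes to 13.4 kcal/mol at B3LYP-D3(BJ)/def2-SVP, 17.1 kcal/mol at B3LYP-D3(BJ)/def2-TZVP, 17.9 kcal/mol at M06-2X/6-31G(d), 23.0 kcal/mol at M06-2X/def2-TZVP and 20.2 kcal/mol at ωB97M-V/def2-TZVP. Take the level of the geometries as your reference and stay with its functional: from B3LYP-D3(BJ)/def2-SVP to B3LYP-D3(BJ)/def2-TZVP//B3LYP-D3(BJ)/def2-SVP the barrier, counted from the separated molecules, rises by 3.7 kcal/mol; both barriers are in electronic energy in the gas phase. Now change functional and basis: from B3LYP-D3(BJ)/def2-SVP to M06-2X/6-31G(d)//B3LYP-D3(BJ)/def2-SVP the barrier, counted from the separated molecules, rises by 4.5 kcal/mol; both barriers are in electronic energy in the gas phase. Keep that functional and change the basis again: from B3LYP-D3(BJ)/def2-SVP to M06-2X/def2-TZVP//B3LYP-D3(BJ)/def2-SVP the barrier, counted from the separated molecules, rises by 9.6 kcal/mol; both barriers are in electronic energy in the gas phase.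

Where does the step lead? The path has a -62.1 kcal/mol reaction energy between the minima at the two ends of the path, in electronic energy at ωB97M-V/def2-TZVP//B3LYP-D3(BJ)/def2-SVP in the gas phase. It also has a -60.7 kcal/mol reaction energy between the minima at the two ends of the path, in electronic energy at B3LYP-D3(BJ)/def2-SVP in the gas phase. The step has a -66.7 kcal/mol reaction energy between the separate, relaxed molecules of the two sides, in electronic energy at ωB97M-V/def2-TZVP//B3LYP-D3(BJ)/def2-SVP in the gas phase. The blind forecast of -65.0 kcal/mol for the reaction energy in electronic energy between the separate, relaxed molecules of the two sides at ωB97M-V/def2-TZVP//B3LYP-D3(BJ)/def2-SVP in the gas phase proved 1.7 kcal/mol too high, which counts as a hit.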